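Which bonds have to be made and which broken in `CO[C:8]1=[CH:5][CH:4]=[CH:3]CC1.C[C:6]#[C:9]C#N>>CO[C@:8]12CC[C@H:3]([CH:4]=[CH:5]1)[C:6](C)=[C:9]2C#N`? Follow the atom labels across the arrow and you find two new bonds, C8-C9 and C3-C6. As drawn, from left to right, this step is a Diels-Alder reaction with an alkyne as the dienophile.

What stands on the left? One molecule is a six-membered carbon ring whose two double bonds, C8-C5 and C4-C3, are joined through the single bond C5-C4. The other is an open chain, the alkyne, with its triple bond between C9 and C6. And on the right? You have one molecule, bicyclic, with C8 and C3 as its two bridgeheads. Three bridges of two carbons each link them: the methylene pair of the old ring, then C5 and C4, then C9 and C6.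

Which bonds are gone? No two atoms lose their connection, so nothing breaks outright. C8-C5 drops to a single bond, and C4-C3 drops to a single bond. C5-C4 rises to a double bond. C9-C6, triple on the left, stands double on the right.

What sits at the reacting atoms? C8 carries a methoxy group and C9 a cyano group, and the new bond C8-C9 joins these two carbons. C3 carries one hydrogen and C6 a methyl group, and the new bond C3-C6 joins those.

Throughout this class two molecules become one; energies, geometries and harmonic frequencies alike come from B3LYP-D3(BJ)/def2-SVP, gas phase; each reaction energy is the difference between the separate, relaxed molecules of the two sides: what the product side has, less what the reactant side has. The electronic reaction energy of this step, -43.3 kcal/mol, becomes -39.5 kcal/mol with zero-point energy: the correction amounts to +3.8 kcal/mol. Every vibration keeps some energy even at absolute zero, its zero-point energy; one molecule made from two has more vibrations than the two had together. For the 22,029 computed steps of whatever class in which two molecules become one, the largest with 28 non-hydrogen atoms, around a median of +4.5 kcal/mol, four in five of the corrections lie from +3.4 kcal/mol to +5.6 kcal/mol; a step of an unknown class can go by this: add 4.5 kcal/mol to its electronic reaction energy, give or take 1.1 kcal/mol. That margin comes from the classes counted, most of them cycloadditions, and holds less often outside them. Set apart as this class, 121 counted steps show a median correction of +4.5 kcal/mol, with +3.7 kcal/mol to +5.2 kcal/mol for four in five; this step lies inside that range. To estimate the reaction energy with zero-point energy of a further step of this class, add 4.5 kcal/mol to its electronic reaction energy and allow 0.8 kcal/mol, as far as that range reaches from the median; neither margin says how accurate a reaction energy is at this level: each measures the spread of the correction. On this step the coarser rule gives -38.8 kcal/mol against -39.5 kcal/mol computed: 0.7 kcal/mol apart, inside the coarser rule's margin of 1.1 kcal/mol. By the class's rule the estimate is -43.3 kcal/mol plus 4.5 kcal/mol, or -38.8 kcal/mol: a gap of 0.7 kcal/mol to the computed -39.5 kcal/mol, inside that rule's margin of 0.8 kcal/mol; on this step neither rule is the closer.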